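Question: how does the cycloaddition `Cl/[CH:2]=[CH:1]/[CH:7]=[CH2:5].O=C1C=CC(=O)[CH:8]=[C:4]1Br>>O=C1C=CC(=O)[C@H:8]2[CH2:5][CH:7]=[CH:1][C@@H:2](Cl)[C@@:4]12Br` pass its saddle point, how high is the barrier, and how near did a blind forecast come on each count?

The forecaster could see the two drawn molecules, the product and the list of bonds that change; it could see no energy, no length and no bond order from the calculation. Partner A is `[CH2:5]=[CH:7]/[CH:1]=[CH:2]/Cl`, which bears C1, C2, C5 and C7, and partner B is `O=C1C=CC(=O)[C:4](Br)=[CH:8]1`, which bears C4 and C8. The drawing tells this much. C5-C8 forms and C2-C4 forms, so a six-membered carbon ring is closed onto the ring of partner B. C5-C7 drops to a single bond, C1-C2 drops to a single bond, and C8-C4 drops to a single bond. C7-C1 rises to a double bond. C2 bears the chlorine, C4 bears the bromine, and C5 and C8 carry only hydrogen beside their carbon neighbours.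

The forecaster reasoned that the chlorine lone pair would push electron density toward the other end of the diene, C5. It thought that both reacting carbons of the quinone, each next to a carbonyl group, should take up that density. The contact of C5 with C8 was therefore expected to be the tighter of the two at the saddle point. The bond between the two halogen-bearing carbons should stay back, the forecaster argued, since C2 would be the weaker nucleophile and the two halogens would get in each other's way. The forecaster judged that the bonds would be only partly made at the saddle point, and it reasoned that the transition state should therefore be early. For the barrier, the forecaster assumed an ordinary electronic demand for a quinone cycloaddition, and it thought that joining two molecules into one would add an entropy cost.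

Now to the optimised saddle point, an endo arrangement in which the reacting atoms form a ring of six. The bond between the unsubstituted ends comes out with C5-C8 at 1.97 Å at the transition state. On this length, the forecast of 2.15 Å for C5-C8 is 0.18 Å longer than the calculated value. The halogen-bearing pair shows C2-C4 at 2.66 Å. The forecast of 2.50 Å for C2-C4 is 0.16 Å shorter than the calculated value.

How far have the bonds come? A word on the measures: the charges are IAO charges and the bond orders are of Wiberg's kind, in the IAO basis, at B3LYP-D3(BJ)/def2-SVP. By these measures C5-C8 stands at 49% of its change in bond order at the transition state, and C2-C4 stands at 18% of its change in bond order. For the pair, the two forming bonds have made 34% of their change in bond order on average. As to the position of the saddle point on the path, the blind forecast that the transition state would be early holds: the transition state is early. The motion through it has a single imaginary frequency of 482i cm-1, and C5-C8 makes up 90% of the stretching of the two forming bonds in the imaginary mode. On the flow of electrons between the molecules, partner A has given up 0.21 e of charge at the transition state.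

The height remains. The convention is this: unless something else is named, an energy here is a free energy (low modes after Grimme, 1 atm) at ωB97M-V/def2-TZVP on geometries from B3LYP-D3(BJ)/def2-SVP in the gas phase, and a barrier is counted from the separated molecules. Splitting the electronic barrier into its parts, the calculation finds that the electronic distortion energy of partner A at B3LYP-D3(BJ)/def2-SVP in the gas phase, 18.6 kcal/mol, is larger than that of partner B, 11.5 kcal/mol. Against these costs stands an electronic interaction energy of -24.2 kcal/mol between the two distorted partners at the transition state at B3LYP-D3(BJ)/def2-SVP in the gas phase. The product side lies at a -23.0 kcal/mol reaction energy in free energy (low modes after Grimme, 1 atm) between the separate, relaxed molecules of the two sides at ωB97M-V/def2-TZVP//B3LYP-D3(BJ)/def2-SVP in the gas phase. The climb to the saddle point amounts to a barrier of 29.7 kcal/mol in free energy (low modes after Grimme, 1 atm) above the separated molecules at ωB97M-V/def2-TZVP//B3LYP-D3(BJ)/def2-SVP in the gas phase. Set beside that number, the blind forecast of 26.0 kcal/mol for the barrier in free energy (low modes after Grimme, 1 atm) above the separated molecules at ωB97M-V/def2-TZVP//B3LYP-D3(BJ)/def2-SVP in the gas phase lies 3.7 kcal/mol under the calculated value.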